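Start with what sits on the reacting atoms in the reaction as drawn: `C/[N+:4]([O-:5])=[CH:2]/c1cccc(C(F)(F)F)c1.CS[C:8]#[CH:9]>>CS[C:8]1=[CH:9][C@H:2](c2cccc(C(F)(F)F)c2)[N:4](C)[O:5]1`. C2 carries a hydrogen and a phenyl ring with a trifluoromethyl group at its meta position. N4 carries a methyl group, and O5 carries the formal negative charge. On the other partner, C8 carries a methylthio group and C9 a hydrogen. What has to change? C2-C9 and O5-C8 form, C2-N4 drops to a single bond, and a double bond stays between C8 and C9 inside a new five-membered ring. The step drawn here, read from left to right, is a 1,3-dipolar cycloaddition of a nitrone to an alkyne.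

What would you expect from these structures alone? The forecaster reasoned that the linear alkyne must bend at both ends. It expected the trifluoromethyl group to help the addition only slightly from its meta position. And the energy released? The forecaster reasoned that two pi bonds would become two sigma bonds. It expected the loss of the nitrone's dipole stabilisation and of the aryl conjugation at C2 to cost some energy. The forecaster concluded that the step should still release energy clearly. It argued that the weak pi bond of a triple bond should release more than an alkene would.

Now you can turn to the calculation. Energies are given in electronic energy at ωB97M-V/def2-TZVP//B3LYP-D3(BJ)/def2-SVP in the gas phase and a barrier is counted from the separated molecules, unless something else is named. How high is the saddle point? The calculation gives a barrier of 13.3 kcal/mol above the separated molecules, in electronic energy at ωB97M-V/def2-TZVP//B3LYP-D3(BJ)/def2-SVP in the gas phase. The blind forecast of 16.0 kcal/mol for the barrier in electronic energy above the separated molecules at ωB97M-V/def2-TZVP//B3LYP-D3(BJ)/def2-SVP in the gas phase came out 2.7 kcal/mol too high.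

Where else can you start the count? The two partners also form a complex, and from that minimum you get a barrier of 18.3 kcal/mol above the complex of the two partners, in electronic energy at ωB97M-V/def2-TZVP//B3LYP-D3(BJ)/def2-SVP in the gas phase.

What happens when you keep the geometries and change the method? On the geometries optimised at B3LYP-D3(BJ)/def2-SVP, the saddle point's and those of the minima on both sides, the barrier in electronic energy above the separated molecules in the gas phase comes to 9.2 kcal/mol at B3LYP-D3(BJ)/def2-SVP, 16.3 kcal/mol at B3LYP/6-31G(d), 13.2 kcal/mol at M06-2X/6-311+G(d,p), 12.0 kcal/mol at ωB97X-D/def2-SVP and 13.3 kcal/mol at ωB97M-V/def2-TZVP. You can also read each one as a shift. Going from B3LYP-D3(BJ)/def2-SVP to B3LYP/6-31G(d)//B3LYP-D3(BJ)/def2-SVP, in electronic energy in the gas phase, raises the barrier, counted from the separated molecules, by 7.1 kcal/mol. Going from B3LYP-D3(BJ)/def2-SVP to M06-2X/6-311+G(d,p)//B3LYP-D3(BJ)/def2-SVP, in electronic energy in the gas phase, raises the barrier, counted from the separated molecules, by 4.0 kcal/mol. Going from B3LYP-D3(BJ)/def2-SVP to ωB97X-D/def2-SVP//B3LYP-D3(BJ)/def2-SVP, in electronic energy in the gas phase, raises the barrier, counted from the separated molecules, by 2.8 kcal/mol.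

Where does the step lead? The step has a reaction energy of -47.8 kcal/mol between the separate, relaxed molecules of the two sides, in electronic energy at ωB97M-V/def2-TZVP//B3LYP-D3(BJ)/def2-SVP in the gas phase. The blind forecast of -38.0 kcal/mol for the reaction energy in electronic energy between the separate, relaxed molecules of the two sides at ωB97M-V/def2-TZVP//B3LYP-D3(BJ)/def2-SVP in the gas phase came out 9.8 kcal/mol too high. The path has a reaction energy of -42.8 kcal/mol between the minima at the two ends of the path, in electronic energy at ωB97M-V/def2-TZVP//B3LYP-D3(BJ)/def2-SVP in the gas phase. The same path comes to a reaction energy of -37.2 kcal/mol between the minima at the two ends of the path, in electronic energy at B3LYP-D3(BJ)/def2-SVP in the gas phase.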